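In `C[N+:9](=[CH2:7])[N-:3]C(=O)C(F)(F)F` the nitrogen N9 carries a methyl group and a formal positive charge, and a double bond joins it to the methylene carbon C7. N9 is also singly bonded to N3, which carries a formal negative charge and a trifluoroacetyl group. The carbonyl carbon of that group is bonded directly to N3, and the three fluorine atoms stand on the carbon beyond it. C7 carries two hydrogens and no other substituent. The chain C7, N9, N3 thus has two open ends, C7 and N3, with N9 in the middle. In `Cl[C:8]#[CH:2]` the triple bond C2-C8 has a hydrogen on C2 and a chlorine on C8. The reaction as drawn is `C[N+:9](=[CH2:7])[N-:3]C(=O)C(F)(F)F.Cl[C:8]#[CH:2]>>C[N:9]1[CH2:7][CH:2]=[C:8](Cl)[N:3]1C(=O)C(F)(F)F`. Reading the labels across the arrow, C7 ends up bonded to C2 and N3 ends up bonded to C8. The hydrogen-bearing alkyne carbon therefore joins the methylene end, and the chlorine-bearing alkyne carbon joins the acylated nitrogen. Two bonds form, C7-C2 and N3-C8, and no bond breaks. In the same step C7-N9 drops to a single bond and C2-C8 drops to a double bond. The nitrogen-nitrogen bond is drawn single on both sides of the arrow. The product `C[N:9]1[CH2:7][CH:2]=[C:8](Cl)[N:3]1C(=O)C(F)(F)F` holds a five-membered ring of N3, N9, C7, C2 and C8. The chain supplies three of these ring atoms and the alkyne supplies the other two. N9 keeps its methyl group, and the drawing of the product bears no formal charges.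

No structure was relaxed in a solvent: each number there rests on single points at the gas-phase geometries and is set against the gas phase; energies are electronic, at B3LYP-D3(BJ)/def2-SVP, the barrier counted from the complex of the two partners; 0.5 kcal/mol or less counts as about the same. In the calculation, this step has a barrier of 13.9 kcal/mol in the gas phase. For acetonitrile, the conductor-like model raises the barrier by 0.9 kcal/mol; SMD raises it by 0.1 kcal/mol: the second counts as about the same as in the gas phase. The chlorine stands on C8, next to N3 in the ring as drawn. For toluene, the conductor-like model raises the barrier by 0.6 kcal/mol; SMD lowers it by 0.3 kcal/mol: the second counts as about the same as in the gas phase. The trifluoroacetyl group stands on N3, the ring nitrogen bonded to C8. In the conductor-like model the barrier comes out about the same in acetonitrile and in toluene: 0.3 kcal/mol apart. Charges are IAO charges. The labelled atoms are the methylene carbon C7, the nitrogens N9 and N3, and the alkyne carbons C2 and C8: C7-C2 and N3-C8 form, C7-N9 drops to a single bond, and C2-C8 drops to a double bond. Signs aside, the labelled atoms bear 0.14 e less charge at the transition state than at the reactant end of the path. In every 100 steps computed alike whose labelled atoms bear over 0.10 e less charge, signs aside, at the transition state, acetonitrile in the conductor-like model lowers the barrier in 31, raises it in 33 and leaves it about the same in 36: this step belongs to the 33 with the higher barrier; in SMD acetonitrile leaves this step's barrier about the same.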